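`COC(=O)[C:7]1=[C:5](N(C)C(C)=O)[N:10](C)[C:1](=[O:2])[C:8]1=[O:3]>>COC(=O)[C:7](/[C:5](N(C)C(C)=O)=[N:10]/C)=[C:8]=[O:3].[C-:1]#[O+:2]`

`COC(=O)[C:7]1=[C:5](C(F)(F)F)[N:10](C)[C:1](=[O:2])[C:8]1=O>>COC(=O)[C:7](/[C:5](C(F)(F)F)=[N:10]/C)=[C:8]=O.[C-:1]#[O+:2]`

The two reactions shown share their class: either one, taken from left to right as drawn, is a loss of carbon monoxide from a pyrrole-2,3-dione to an imidoylketene.

The single change between the two reactions is the group on C5: the acetyl(methyl)amino member carries an acetyl(methyl)amino group there, bonded through its nitrogen, and the trifluoromethyl member carries a trifluoromethyl group, bonded through its carbon. The left-hand side of each reaction is one molecule built on a five-membered ring. That ring consists of C7, C5, N10, C1 and C8 in this order, closed by the bond from C8 to C7, with a double bond between C7 and C5 and a carbonyl group at each of C1 and C8. The right-hand side of each reaction is two molecules: carbon monoxide, made of C1 and O2, and an open-chain imidoylketene that holds all the remaining atoms. In both reactions, N10-C1 and C1-C8 break, and the ring is gone. N10-C5 rises to a double bond, the imine unit of the right-hand side. C8-C7 rises to a double bond, so C7, C8 and the oxygen on C8 make up the ketene unit. C7-C5 drops to a single bond. C1-O2 rises to a triple bond. The changed group sits directly on C5 on both sides of each reaction, and C5 is itself an atom whose bonds change.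

The reaction energies compared come from the single level B3LYP-D3(BJ)/def2-SVP, for the gas phase; the four numbers rest on the structures optimised at B3LYP-D3(BJ)/def2-SVP, on which the harmonic frequencies are computed at the same level; right-hand side less left-hand side, taken between the separate, relaxed molecules of the two sides: that is either member's reaction energy; two reaction energies within 1.0 kcal/mol of each other are too close to call; otherwise the more negative one is named as the lower; in the free energies the temperature is 298.15 K and each molecule is an ideal gas at 1 atm; one molecule ends as two in both reactions: translation and rotation are gained at the cost of vibration, a gain of entropy that the free energy counts and the electronic energy does not.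

For the reaction energy in electronic energy the calculation returns 37.0 kcal/mol for the acetyl(methyl)amino member and 35.2 kcal/mol for the trifluoromethyl member; the difference comes to 1.8 kcal/mol, and the lower value belongs to the trifluoromethyl member.

The reaction energies in free energy are 19.6 kcal/mol (the acetyl(methyl)amino member) and 19.2 kcal/mol (the trifluoromethyl member), 0.4 kcal/mol from each other: no lower member is named.

The difference, the trifluoromethyl member's reaction energy less the acetyl(methyl)amino member's, is itself a reaction energy: that of a formal exchange, the trifluoromethyl member's reaction run forwards and the acetyl(methyl)amino member's run backwards.

The step from electronic energy to free energy changes the reaction energy of the acetyl(methyl)amino member by -17.4 kcal/mol and that of the trifluoromethyl member by -16.0 kcal/mol; with its sign, the difference is -1.8 kcal/mol before and -0.4 kcal/mol after the change, 1.4 kcal/mol apart.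

For 202 pairs from 139 reactions of the class, a reaction energy shifts by 16.5 kcal/mol in the median, a difference by 0.4 kcal/mol (sizes only); eight in ten differences change by 0.8 kcal/mol at most; for the 150 pairs that can be ranked in electronic energy, the ranking in free energy is the same in 144, reversed in none and too close to call in 6; this pair was itself counted.

On a further pair from this class, no correction is applied: the difference in electronic energy is taken over in free energy, and eight times out of ten that misses by 0.8 kcal/mol or less; the ranking is kept in 144 of 150 ranked pairs; one reaction energy alone shifts by 16.5 kcal/mol in the median, at least double the 0.4 kcal/mol of a difference; what is measured is the change of the kind of energy, not the error of the harmonic treatment.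

The rule, applied to this pair, misses by 1.4 kcal/mol, outside the 0.8 kcal/mol allowed; in electronic energy the lower reaction energy belongs to the trifluoromethyl member; in free energy the call is too close.

How often such an estimate holds was counted on some computed cases of the class; for further cases it may hold less often.

B3LYP-D3(BJ)/def2-SVP puts the electronic reaction energies too high: on the same geometries ωB97M-V/def2-TZVP gives +27.5 kcal/mol for the acetyl(methyl)amino member and +24.4 kcal/mol for the trifluoromethyl member. In free energy, by the same corrections as above, they become +10.1 kcal/mol for the acetyl(methyl)amino member and +8.4 kcal/mol for the trifluoromethyl member, so there the trifluoromethyl member has the lower reaction energy.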